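A: Look at what sits on the reacting atoms in `Cc1ccc(/[C:5](=[N:9]\C)[N:1]=[N+:3]=[N-:7])cc1>>Cc1ccc(-[c:5]2[n:9](C)[n:7][n:3][n:1]2)cc1`. C5 carries the tolyl ring, a double bond to N9 and a single bond to N1.

B: And the tolyl ring itself?

A: It is a benzene ring with a methyl group para to C5. That methyl group stands outside the reacting atoms.

B: What sits on N9?

A: A second methyl group, and its double bond to C5. The reactant is an imidoyl azide, with N9 as the imine nitrogen.

B: Then the azide chain?

A: It runs from N1 through N3 to N7. N3 bears the formal plus charge and N7 bears the formal minus charge. N7 is the open end of the chain and carries no group.

B: Which atoms meet on the right-hand side?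

A: N7 and N9. The product is a tetrazole, a five-membered ring of one carbon and four nitrogens.

B: What does the drawing ask of the bonds?

A: N9-N7 forms as the new bond. C5-N1 gains double-bond character. N9-C5 drops to a single bond.

B: Where do the two groups end up?

A: The methyl group stays on N9 and the tolyl ring stays on C5, so they stand on neighbouring ring atoms.

B: Does anything leave?

A: Nothing does. One molecule goes to one molecule, every atom of the reactant is in the product, and the product as drawn has no formal charges.

B: What does closing N9-N7 cost?

A: No structure was relaxed in a solvent: each number there rests on single points at the gas-phase geometries and is set against the gas phase; energies are electronic, at B3LYP-D3(BJ)/def2-SVP, the barrier counted from the minimum at the reactant end of the path; 0.5 kcal/mol or less counts as about the same. The calculation gives this step a barrier of 13.0 kcal/mol in the gas phase.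

B: In the conductor-like model acetonitrile lowers the barrier by 0.7 kcal/mol and toluene lowers it by 0.3 kcal/mol: the second counts as about the same as in the gas phase.

A: In SMD acetonitrile lowers the barrier by 1.3 kcal/mol and toluene lowers it by 1.0 kcal/mol.

B: The two continuum models part most for toluene: SMD gives a barrier 0.7 kcal/mol lower than the conductor-like model.

A: The charges are IAO charges.

B: The labelled atoms are C5 and N9 of the imine unit and N1, N3 and N7 of the azide chain, and the bonds that change at them are N9-N7, C5-N1, N9-C5 and N3-N7.

A: At the transition state the labelled atoms bear 0.25 e less charge, signs aside, than at the reactant end of the path. Take 100 steps computed alike whose labelled atoms bear over 0.10 e less charge, signs aside, at the transition state: acetonitrile in the conductor-like model lowers the barrier in 31 of them, leaves it about the same in 36 and raises it in 33; this step is among the 31 with the lower barrier; in SMD acetonitrile lowers this step's barrier.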